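Which bonds have to be made here, and between which atoms? Read them off the reaction as drawn, `[CH:8]#[N+:1][CH2-:3].C[C:6]#[C:4]C1CCCC1>>C[C:6]1=[C:4](C2CCCC2)[CH:8]=[N:1][CH2:3]1`: C8-C4 and C3-C6 are the two new bonds.

As drawn, from left to right, this step is a 1,3-dipolar cycloaddition of a nitrile ylide to an alkyne.

What has to be broken? No bond goes entirely, and no atom leaves either partner. Now take the partners in turn. The ylide is a chain of three heavy atoms: C8 bears one hydrogen and is triply bonded to N1, N1 carries the formal positive charge and a single bond to C3, and C3 is a methylene end with the formal negative charge. In the alkyne, the triple bond joins C4 and C6. C4, the partner of C8, bears a cyclopentyl ring; C6, the partner of C3, bears a methyl group. And what do you get? A five-membered ring of C3, N1, C8, C4 and C6 with no formal charges, in which C4 and C6 share a double bond and C8 is doubly bonded to N1.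

Gas phase, electronic energies, barriers from the complex of the two partners; the geometries come from B3LYP-D3(BJ)/def2-SVP. Between B3LYP-D3(BJ)/def2-SVP and ωB97M-V/def2-TZVP this step's barrier moves by +1.2 kcal/mol: from 15.0 kcal/mol to 16.2 kcal/mol. Its class, 42 steps computed alike, has a median of +1.2 kcal/mol for that change, with eight of ten from +0.4 kcal/mol to +1.8 kcal/mol: this step lies inside that span. An estimate for a next step of the class computed alike: its barrier at B3LYP-D3(BJ)/def2-SVP and the class's median on top, 0.8 kcal/mol either way, for the barrier at ωB97M-V/def2-TZVP; eight of ten or more of the counted steps bear that out. For this step the sum of 15.0 kcal/mol and the median is 16.2 kcal/mol; the barrier at ωB97M-V/def2-TZVP is 16.2 kcal/mol, 0.0 kcal/mol away, within the allowance; without the median the distance is 1.2 kcal/mol. The 42 steps counted do not include this step.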